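What happens at the reacting atoms of the step `n1cccc(c1)CCC/C(=C\C1=C(C(=O)C(=C(C)C1=O)OC)C)[C:3]([O-:7])=O.c1c(F)ccc(c1)[CH2:5][Br:2]>>C(/[C:3](=O)[O:7][CH2:5]c1ccc(F)cc1)(CCCc1cccnc1)=C\C1=C(C)C(C(OC)=C(C)C1=O)=O.[Br-:2]`, and how high is its barrier?

O7 is a carboxylate oxygen with a formal negative charge, and it is bonded to C3. C3 stands on an alkene carbon that also carries a chain ending in a pyridine ring. The other alkene carbon is joined to a six-membered ring with two carbonyl groups. C5 is a methylene carbon that bears Br2 and a benzene ring with a para fluorine. So O7-C5 forms and C5-Br2 breaks. The drawing shows an SN2 attack on an alkyl halide by a carboxylate.

The forecaster reasoned that O7 attacks C5 from the rear and expels bromide. The oxygen anion should bind strongly to the bromide partner, and the barrier should be raised because part of that binding would be given up. The forecaster thought that the driving force of the step should keep the barrier down. It also reasoned that the benzylic ring should stabilise the transition state. The forecaster pictured an early but fairly loose transition state. The carbon-bromine bond should be stretched beyond its normal length, and the forming carbon-oxygen bond should be long compared with a finished ester bond.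

For the two outer structures, the calculation gives a C5-Br2 length of 1.98 Å at the path's reactant end and O7-C5 at 1.45 Å at the product end of the path. The saddle point shows 2.06 Å for O7-C5 and 2.46 Å for C5-Br2 at the saddle point, with O7-C5-Br2 at 166° at the saddle point. On the forming bond, the blind guess of 2.07 Å for O7-C5 at the transition state came out 0.01 Å too long. The guess of 2.35 Å for C5-Br2 came out 0.11 Å too short.

How much bonding do these distances carry? Here, Wiberg bond orders and charges were taken from GFN2-xTB. The optimised structure shows an O7-C5 bond order of 0.31 at the saddle point and a C5-Br2 bond order of 0.46. Within the carboxylate group, the computed structure has a C3-O7 bond order of 1.38.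

Which partner gives electrons? The substrate has given up charge at the transition state, and the fluorobenzyl bromide has taken up charge at the transition state.

Now the energy. For what comes next, counting starts at the partners' complex, with gas-phase electronic energy, except where stated. The source of both geometries and energies is OrbMol v2, which is a neural network potential. This step has a 15.6 kcal/mol barrier. The blind guess of 10.0 kcal/mol for the barrier was 5.6 kcal/mol too low. The path started from one initial conformer. The potential was fitted to ωB97M-V/def2-TZVPD.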